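Which groups sit on the reacting atoms of `C[C:8](C)=[C:4]=O.C[Si](C)(C)[C:7]#[CH:6]>>C[Si](C)(C)[C:7]1=[CH:6][C:8](C)(C)[C:4]1=O`? In the ketene, C8 carries two methyl groups and is joined by a double bond to C4, and C4 carries the oxygen and no other group. In the alkyne, C7 carries a trimethylsilyl group and C6 carries one hydrogen atom. C7 and C6 are joined by a triple bond.

As drawn, from left to right, this step is a [2+2] cycloaddition of a ketene with an alkyne to a cyclobutenone.

Which atoms of the two molecules are joined? Two bonds form, each from a carbon of the ketene to a carbon of the alkyne. C8-C6 links the carbon with the two methyl groups to the carbon with the hydrogen. C4-C7 links the carbon with the oxygen to the carbon with the trimethylsilyl group.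

What becomes of the bonds that the two molecules already have? C8-C4, a double bond in the ketene, drops to a single bond. C7-C6, a triple bond in the alkyne, drops to a double bond. The carbon-oxygen double bond on C4 stands on both sides of the reaction as drawn, as do the bond from C7 to silicon and the bonds from C8 to its methyl groups.

What is new in the product? The product `C[C:8]1(C)[CH:6]=[C:7]([Si](C)(C)C)[C:4]1=O` contains a ring of four carbon atoms. In it, C4 is a ring ketone carbon, flanked by C8 and C7. C8 bears its two methyl groups and has no hydrogen. C7 bears the trimethylsilyl group, and C6 bears the hydrogen, at the two ends of the ring's double bond.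

The geometries come from B3LYP-D3(BJ)/def2-SVP; the barriers, electronic energies in the gas phase, count from the separated molecules. This step's barrier is 20.8 kcal/mol at B3LYP-D3(BJ)/def2-SVP and 27.8 kcal/mol at ωB97M-V/def2-TZVP: it moves by +7.0 kcal/mol. Among the 51 steps of its class computed alike the median move is +6.7 kcal/mol; between +5.7 kcal/mol and +7.8 kcal/mol lie eight of ten: this step lies inside that span. A next step of this class computed alike: its barrier at B3LYP-D3(BJ)/def2-SVP plus the class's median, give or take 1.1 kcal/mol, is what to expect at ωB97M-V/def2-TZVP: it held in eight of ten or more of these steps. For this step the sum is 27.5 kcal/mol and the barrier at ωB97M-V/def2-TZVP 27.8 kcal/mol: 0.3 kcal/mol apart, within the allowance; without the median added the miss is 7.0 kcal/mol; this step is one of the 51 steps counted.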